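`C[N:8]=[N+:2]=[N-:3].COC(=O)[C:7]#[C:6]C(F)(F)F`

Five atoms make up the ring in which the bonds change at the saddle point: N8, N2 and N3 of the azide, C6 and C7 of the alkyne. The azide `C[N:8]=[N+:2]=[N-:3]` carries its methyl group on N8, and its three nitrogen atoms stand in a row, with N2 in the middle and N3 at the free end. The alkyne `COC(=O)[C:7]#[C:6]C(F)(F)F` bears the trifluoromethyl group on C6 and the methyl ester group on C7. In the labelled reaction `C[N:8]=[N+:2]=[N-:3].COC(=O)[C:7]#[C:6]C(F)(F)F>>COC(=O)[c:7]1[n:3][n:2][n:8](C)[c:6]1C(F)(F)F` two bonds form. N8-C6 forms at the carbon that holds the trifluoromethyl group, and N3-C7 forms at the carbon that holds the ester group. The product `COC(=O)c1nnn(C)c1C(F)(F)F` is a triazole in which the methyl group on nitrogen and the trifluoromethyl group stand on neighbouring ring atoms.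

The saddle point and the minima on both sides were optimised at B3LYP-D3(BJ)/def2-SVP in the gas phase. Every other level enters as a single point on those structures. Two questions are open. By how much does the barrier of this step differ when the energy is taken at another level? And how high is the barrier at each of them?

An energy needs its convention: barriers are counted from the separated molecules; unless something else is named they are given in electronic energy, in the gas phase, at B3LYP-D3(BJ)/def2-SVP.

The shifts come before the barriers themselves. Set against B3LYP-D3(BJ)/def2-SVP, PBE0-D3(BJ)/def2-TZVP//B3LYP-D3(BJ)/def2-SVP raises the barrier, counted from the separated molecules, by 3.5 kcal/mol, both in electronic energy in the gas phase. For the third level the same comparison is made: set against B3LYP-D3(BJ)/def2-SVP, ωB97X-D/def2-SVP//B3LYP-D3(BJ)/def2-SVP raises the barrier, counted from the separated molecules, by 3.5 kcal/mol, both in electronic energy in the gas phase.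

Now the barriers, in the same order of levels. At the geometry's own level the calculation finds a barrier in electronic energy above the separated molecules at B3LYP-D3(BJ)/def2-SVP in the gas phase that comes to 6.7 kcal/mol. The first single point yields a barrier in electronic energy above the separated molecules at PBE0-D3(BJ)/def2-TZVP//B3LYP-D3(BJ)/def2-SVP in the gas phase that comes to 10.2 kcal/mol. The second single point yields a barrier in electronic energy above the separated molecules at ωB97X-D/def2-SVP//B3LYP-D3(BJ)/def2-SVP in the gas phase that comes to 10.2 kcal/mol.

The reaction energies answer a separate question: where does the triazole lie relative to the azide and the alkyne? The optimised structures give a -80.7 kcal/mol reaction energy in electronic energy between the separate, relaxed molecules of the two sides at B3LYP-D3(BJ)/def2-SVP in the gas phase. Next comes a -82.3 kcal/mol reaction energy in electronic energy between the separate, relaxed molecules of the two sides at PBE0-D3(BJ)/def2-TZVP//B3LYP-D3(BJ)/def2-SVP in the gas phase. The remaining level has a -87.6 kcal/mol reaction energy in electronic energy between the separate, relaxed molecules of the two sides at ωB97X-D/def2-SVP//B3LYP-D3(BJ)/def2-SVP in the gas phase.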